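Faced with `C[O:9][CH2:5][C-:8]=[NH2+:7]>>C[O:9][C:8]([NH2:7])=[CH2:5]`, the forecaster thought of a shift of the methoxy group from C5 to C8 across the carbon-carbon bond joining them. As drawn, C8 bears a formal negative charge, N7 bears a formal positive charge, and O9 stands on C5 with its methyl group. On the product side O9 stands on C8, and the formal charges are gone. C8-O9 forms and C5-O9 breaks; C8-C5 rises to a double bond and C8-N7 drops to a single bond.

The forecaster pictured the reactant as an aminocarbene, with the nitrogen lone pair stabilizing an empty orbital on C8. O9 would swing onto that centre, while C8-C5 would take on double-bond character. The forecaster argued that the amino group would work against the step. It reasoned that this group would make C8 far less electrophilic than a bare carbene centre. The migrating oxygen would then have to reach a fairly stretched position before it bonded to C8. The nitrogen should also twist somewhat out of conjugation as C8 rehybridized. The forecaster judged that the barrier should stand clearly above those of unstabilized carbene shifts, and it expected the barrier to stay beneath those of genuine anionic alkoxy shifts.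

The forecaster reasoned that the step would be strongly downhill, since the charge separation would be released in a neutral product. It inferred that the transition state should lie on the reactant side. Such a step should leave C5-O9 only moderately stretched and C8-O9 still long. C8-C5 should have acquired only part of its double-bond character. The forecaster concluded that the transition state would be early.

The energies come next. Energies are given in electronic energy at ωB97M-V/def2-TZVP//B3LYP-D3(BJ)/def2-SVP in the gas phase, unless something else is named, and a barrier is counted from the minimum at the reactant end of the path. The overall change comes to a reaction energy of -41.4 kcal/mol in electronic energy between the minima at the two ends of the path at ωB97M-V/def2-TZVP//B3LYP-D3(BJ)/def2-SVP in the gas phase. The climb to the saddle point comes out as a 53.2 kcal/mol barrier in electronic energy above the minimum at the reactant end of the path at ωB97M-V/def2-TZVP//B3LYP-D3(BJ)/def2-SVP in the gas phase. The blind forecast of 28.0 kcal/mol for the barrier in electronic energy above the minimum at the reactant end of the path at ωB97M-V/def2-TZVP//B3LYP-D3(BJ)/def2-SVP in the gas phase came out 25.2 kcal/mol too low.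

Two distances describe the migrating oxygen. On the side of the carbon that O9 leaves, the calculation has C5-O9 at 1.40 Å at the reactant end of the path and C5-O9 at 1.90 Å at the transition state. The forecast of 1.82 Å for C5-O9 came out 0.08 Å too short, which counts as a hit. The side of the carbon that receives O9 carries C8-O9 at 1.36 Å at the product end of the path and C8-O9 at 1.84 Å at the transition state. The forecast of 2.10 Å for C8-O9 came out 0.26 Å too long.

Charges and bond orders cover the rest of the saddle point. Charges are IAO charges and bond orders are Wiberg bond orders in the IAO basis, at B3LYP-D3(BJ)/def2-SVP. The receiving carbon shows a charge of -0.15 e on C8 at the reactant end of the path and a charge of -0.07 e on C8 at the transition state. The migrating oxygen shows a charge of -0.38 e on O9 at the reactant end of the path and a charge of -0.39 e on O9 at the transition state. Of the two carbon-oxygen bonds, the optimised structure has a bond order of 0.48 for C8-O9 and a bond order of 0.50 for C5-O9. Beside them stand a bond order of 1.37 for C8-N7 and a bond order of 1.41 for C8-C5.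

How far has each carbon-oxygen bond travelled? C8-O9 has made 43% of its change in bond order, and C5-O9 has made 54% of its change in bond order. On average the two forming and breaking bonds stand at 49% of their change in bond order, with a synchronicity of 0.89 at the transition state. As for the course of the path, along the path the bonds change in one stage. Now the place of the saddle point on that path. The blind forecast that the transition state would be early does not hold: this is a central transition state.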